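On the left of `CCC/[C:6](C)=[S+:3]/[O-:7].c1ccc([C:4]#[CH:8])nc1>>CCC[C@@:6]1(C)[S:3][O:7][C:4](c2ccccn2)=[CH:8]1`, C6 of the sulfine carries a methyl group and a propyl chain, and C4 of the alkyne carries a pyridine ring, attached through the ring carbon next to the ring nitrogen. The step drawn here, read from left to right, is a 1,3-dipolar cycloaddition of a sulfine (a thiocarbonyl oxide) to an alkyne. The sulfine `CCC/[C:6](C)=[S+:3]/[O-:7]` reacts through the three-atom unit C6, S3 and O7. C6 is doubly bonded to S3, which bears a formal positive charge, and S3 is singly bonded to O7, which bears a formal negative charge. C6 bears no hydrogen. The alkyne `c1ccc([C:4]#[CH:8])nc1` is terminal: C8 bears one hydrogen, C4 bears the pyridine ring, and a triple bond joins these two carbons. The two ends of the sulfine unit, C6 and O7, bond to the two alkyne carbons. C6 goes to the hydrogen-bearing carbon and O7 to the ring-bearing carbon, so C6-C8 forms and O7-C4 forms. Two bonds form, and none breaks as drawn. C6-S3 drops to a single bond, and C8-C4 drops from a triple to a double bond. The product `CCC[C@:6]1(C)[CH:8]=[C:4](c2ccccn2)[O:7][S:3]1` holds a new five-membered ring of one sulfur, one oxygen and three carbons, and its sulfur and oxygen bear no formal charge. C6 now bears the methyl group, the propyl chain, S3 and C8, and is a stereocentre as drawn. C4 bears O7 and the pyridine ring, and C8 keeps its hydrogen. The geometries come from B3LYP-D3(BJ)/def2-SVP; the barriers, electronic energies in the gas phase, count from the separated molecules. 24.2 kcal/mol at M06-2X/def2-TZVP, 23.8 kcal/mol at ωB97M-V/def2-TZVP: this step's barrier moves by -0.4 kcal/mol between the two. Among the 511 steps of its class computed alike the median move is -0.5 kcal/mol; between -1.1 kcal/mol and +0.2 kcal/mol lie eight of ten: this step lies inside that span. The class's median move, -0.5 kcal/mol, is small: what counts on a next step of this class computed alike is the allowance: the barrier at M06-2X/def2-TZVP with the median added came within 0.7 kcal/mol of the barrier at ωB97M-V/def2-TZVP in eight of ten or more of these steps. This step's own sum, 23.7 kcal/mol, misses its barrier at ωB97M-V/def2-TZVP by 0.1 kcal/mol: within the allowance.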